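In `c1coc(-c2ccc[c:4]([N+:8]#[C-:9])c2)c1`, C4 is a carbon of the benzene ring and carries the isocyano group through N8, which bears a formal positive charge, while C9, at the outer end of that group, bears a formal negative charge. The product side is `c1coc(-c2ccc[c:4]([C:9]#[N:8])c2)c1`. As drawn, from left to right, this step is a rearrangement of an isocyanide to a nitrile. C4 is bonded to two ring carbons, each of which bears a hydrogen, and to N8. The furan substituent stands on the benzene ring at the meta position relative to C4, with one hydrogen-bearing ring carbon between its point of attachment and C4. That furan is a ring of five atoms, one of them oxygen, and it is attached through a carbon next to the oxygen. On the product side C4-C9 is the new bond, and C4-N8 is lost. C4 passes from N8 to C9. In the product C9 is bonded to C4 and, by a triple bond, to N8, and both C9 and N8 are drawn uncharged. N8, bonded to C9 alone, is the outer end of the cyano group. Electronic energies in the gas phase are used throughout; by reaction energy is meant the difference between the reactant and the product, each at its lowest located minimum; only the level of the energy changes: the geometries are those of B3LYP-D3(BJ)/def2-SVP. The reaction energy of this step is -19.2 kcal/mol at B3LYP-D3(BJ)/def2-SVP, -20.9 kcal/mol at B3LYP-D3(BJ)/def2-TZVP; the shift is -1.7 kcal/mol. Over 192 counted steps of this class, shifts run from -1.7 kcal/mol to -1.3 kcal/mol in eight cases of ten, with a median of -1.6 kcal/mol; this step, one of those counted, lies at the lower end of that span. With a further step of this class in hand, the estimate of the reaction energy at B3LYP-D3(BJ)/def2-TZVP is the value at B3LYP-D3(BJ)/def2-SVP less 1.6 kcal/mol, allowing 0.3 kcal/mol, as far as that span reaches from the median; the margin tells how well the one level can stand in for the other in this class, not how accurate either is. Worked on this step, -19.2 kcal/mol less 1.6 kcal/mol makes -20.8 kcal/mol; the value computed at B3LYP-D3(BJ)/def2-TZVP is -20.9 kcal/mol; 0.1 kcal/mol apart, inside the margin.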